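What does the barrier of this ring opening come to in two kinds of calculation, and what allowance does a next step of its kind need?

Look at the drawing, `C[Si](C)(C)O[C:9]1=[CH:5][CH2:6][S:3][CH:7]=[CH:4]1>>C[Si](C)(C)O/[C:9]([CH:5]=[CH2:6])=[CH:4]/[CH:7]=[S:3]`. Sulfur S3 sits in a six-membered ring between C6, a methylene carbon, and C7, which carries one hydrogen. Next to C6 stands C5, also with one hydrogen, and C5 is double-bonded to C9, the ring carbon with the trimethylsilyloxy group. C9 links on through C4 to C7, and C4 and C7 share the ring's second double bond. As drawn, from left to right, this step is a six-electron ring opening of a 2H-thiopyran, in which the bond from sulfur to the saturated ring carbon breaks, to an open-chain thiocarbonyl compound with a cis middle double bond.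

Now take the bonds in turn. S3-C6 breaks, and C6 is the methylene end of a new vinyl group on C9. C6-C5 rises to a double bond, and C5-C9 drops to a single bond. C9-C4 rises to a double bond, and C4-C7 drops to a single bond. S3-C7 rises to a double bond, and S3 is now the thiocarbonyl sulfur at the chain end, bonded to C7 alone.

Both barriers are electronic energies in the gas phase, counted from the reactant at its lowest located minimum, on geometries from B3LYP-D3(BJ)/def2-SVP. 18.9 kcal/mol at B3LYP-D3(BJ)/def2-SVP, 27.2 kcal/mol at ωB97M-V/def2-TZVP: this step's barrier moves by +8.3 kcal/mol between the two. The moves of 290 steps computed alike in its class have the median +8.0 kcal/mol; eight of ten are found in the span from +7.2 kcal/mol to +8.5 kcal/mol: this step lies inside that span. The class's median added to the barrier at B3LYP-D3(BJ)/def2-SVP estimates the barrier at ωB97M-V/def2-TZVP for a next step computed alike, 0.8 kcal/mol being the allowance: it held in eight of ten or more of these steps. This step's own barriers, 18.9 kcal/mol at B3LYP-D3(BJ)/def2-SVP and 27.2 kcal/mol at ωB97M-V/def2-TZVP, differ by 8.3 kcal/mol; after the median is added the sum, 26.9 kcal/mol, stands 0.3 kcal/mol away, within the allowance. This step belongs to the 290 steps counted.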